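Let us read the drawing on the board: `CC1([C@](CO)([C@H](Oc2n[nH:1][c:4](=[O:3])cc2)c2cc(C#N)ccc2O1)O)C.C[OH:2]>>OC[C@]1(C(Oc2ccc(C#N)cc2[C@H]1Oc1n[n:1][c:4](cc1)[OH:3])(C)C)O.C[OH:2]`. The substrate has a six-membered ring with two adjacent nitrogens. In that ring N1 carries H1 and is bonded to C4, and C4 carries the carbonyl oxygen O3. The other ring nitrogen bears no hydrogen, and it is bonded to the ring carbon that holds an ether oxygen. That oxygen links the ring to a fused bicyclic unit with a cyano group and two hydroxyl groups. The methanol brings O2 with its hydrogen H2.

The drawing shows a proton shift from a nitrogen to the oxygen of the carbonyl group beside it, with methanol carrying the proton.

Which bonds have to change? O3-H2 and H1-O2 form, while N1-H1 and H2-O2 break. C4-O3 turns into a single bond. In the product the former H2 sits on O3, and the methanol holds H1.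

What could we have said from the drawing alone? The forecaster was given the drawings, the bonds that change, the method and what was asked, but no number. The forecaster reasoned that methanol would bridge O3 and N1 in a cyclic array. The forecaster argued that this bridge would allow nearly linear hydrogen transfers and that it should ease the barrier compared with an unassisted shift. The forecaster expected the fused substituent to have hardly any effect on the barrier. The forecaster assumed that the carbonyl form would lie below the hydroxy form, so the step should be uphill and the transition state should be somewhat late. It reasoned that zero-point loss should trim the electronic cost and that the free energy correction should be small. The forecaster judged the carbonyl oxygen a good base and the transfer between the two oxygens easy. It concluded that H2 should lie slightly closer to O3 than to O2.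

How long are these bonds at the saddle point? The computed structure shows O3-H2 measuring 1.24 Å and H1-O2 at 1.20 Å and N1-H1 at 1.30 Å and H2-O2 at 1.19 Å in the transition state. On the oxygen that takes up H2, the guess of 1.16 Å for O3-H2 proved 0.08 Å too short. The guess of 1.27 Å for H2-O2 was 0.08 Å too long.

The bond orders are of Wiberg's kind, taken from GFN2-xTB. For H2 we find an O3-H2 bond order of 0.39 in the transition structure and an H2-O2 bond order of 0.45. For H1 the picture has an N1-H1 bond order of 0.39 and an H1-O2 bond order of 0.48. Between the carbonyl carbon and its oxygen we read a C4-O3 bond order of 1.34.

How large is the barrier, then? Barriers are counted from the partners' complex, in gas-phase free energy (Grimme's treatment of low modes, at 298 K and 1 atm). Both energies and geometries were taken from a neural network potential named OrbMol v2. The potential approximates ωB97M-V/def2-TZVPD. Every electronic energy carries a correction from a small network trained on like steps at the potential's target DFT level. The computation finds a barrier that comes to 13.0 kcal/mol. The blind forecast of 14.0 kcal/mol for the barrier turned out 1.0 kcal/mol too high. And where does the step end? The two sides differ by a 3.7 kcal/mol reaction energy from start to end of the path, where the products lie together as one complex. The start is one located arrangement of the partners, in one conformer, which need not be the lowest. The correction enters the electronic energy only, and the thermal terms are the potential's own.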